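The question: when `C/[N+:5]([O-:1])=[CH:3]/C1CC1` meets `N#C/[CH:4]=[CH:9]\C#N`, what barriers do the exo and the endo path have, and what tells their two transition states apart?

Begin with the drawn structures. In the molecule with the three-membered carbon ring, C3 carries one hydrogen and the cyclopropyl group, and a double bond joins it to N5. N5 carries the methyl group and O1, and the drawing gives N5 a plus sign and O1 a minus sign. In the partner, a double bond joins C4 and C9. Each of these two carbons carries one hydrogen and one cyano group, and the two cyano groups are drawn on the same side of the double bond.

The reaction as drawn is `C/[N+:5]([O-:1])=[CH:3]/C1CC1.N#C/[CH:4]=[CH:9]\C#N>>C[N:5]1[O:1][C@H:9](C#N)[C@H:4](C#N)[C@@H:3]1C1CC1`. C3-C4 forms and O1-C9 forms. The two new bonds link the molecules at both ends, so a ring of five atoms closes, made up of O1, N5, C3, C4 and C9. C3-N5 drops to a single bond. C4-C9 drops to a single bond as well. In the drawn ring, N5 keeps its methyl group, C3 keeps the cyclopropyl group, and C4 and C9 keep one cyano group each.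

Both paths make the same two bonds, so the fork lies in the name of the approach and in the configuration at C3. The exo path ends in `CN1O[C@H](C#N)[C@H](C#N)[C@@H]1C1CC1`, and the endo path ends in `CN1O[C@H](C#N)[C@H](C#N)[C@H]1C1CC1`.

What could be foreseen from the structures alone? The forecaster pictured the cyano groups of the endo approach tucked toward the methyl end of the dipole. The forecaster reasoned that the exo approach would point them away from the nitrone framework. It thought that relief from close contact would count for more than orbital contributions. It argued that a weak attractive contact on the endo path would offset part of this relief. The forecaster expected that the exo transition state would lie below the endo one by a small margin.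

The setting, unless another is named: electronic energy, ωB97M-V/def2-TZVP//B3LYP-D3(BJ)/def2-SVP, the gas phase, with a barrier measured from the separated molecules. On the order of the two paths, the blind forecast that the exo path would have the lower barrier does not hold: the barrier in electronic energy above the separated molecules at ωB97M-V/def2-TZVP//B3LYP-D3(BJ)/def2-SVP in the gas phase on the endo path, 4.7 kcal/mol, is lower than that on the exo path, 6.9 kcal/mol. The blind forecast of 1.5 kcal/mol for the gap by which the exo path would lie below the other, both barriers taken in electronic energy above the separated molecules at ωB97M-V/def2-TZVP//B3LYP-D3(BJ)/def2-SVP in the gas phase, came out 3.7 kcal/mol too large. Between the two paths themselves, the barrier in electronic energy above the separated molecules at ωB97M-V/def2-TZVP//B3LYP-D3(BJ)/def2-SVP in the gas phase of the exo path lies 2.2 kcal/mol above that of the endo path. The endo path is favoured over the exo path, of the paths computed.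

Where do the two new bonds stand at each saddle point? By bond order is meant the Wiberg bond order in the IAO basis, by charge the IAO charge, at B3LYP-D3(BJ)/def2-SVP. The endo saddle point shows 2.10 Å for C3-C4 and 1.97 Å for O1-C9 at the endo transition state. The exo saddle point shows 2.13 Å for C3-C4 and 1.96 Å for O1-C9 at the exo transition state. How far along the path do these structures lie? The transition state is central in both paths. Within the exo structure, at the exo transition state, C3-C4 and O1-C9 are about equally far along.

Which features can be set side by side at the two saddle points? The two paths are about the same in the O1-C9 distance, the charge on C3, the charge on O1, the charge on C4 and the charge on C9, all at the transition state.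

What about the two ends of the paths? The two drawn rings differ in the configuration at C3, and for these two products the reaction energy in electronic energy between the separate, relaxed molecules of the two sides at ωB97M-V/def2-TZVP//B3LYP-D3(BJ)/def2-SVP in the gas phase on the exo path, -28.8 kcal/mol, is higher than that on the endo path, -30.2 kcal/mol.

Finally, for the pair of barriers at the level of the geometries, the barrier in electronic energy above the separated molecules at B3LYP-D3(BJ)/def2-SVP in the gas phase on the exo path, 3.1 kcal/mol, is higher than that on the endo path, 0.7 kcal/mol.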